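`C[Si](C)(C)[N:5]=[N+:1]=[N-:4].C/[CH:3]=[CH:8]/C#N>>C[Si](C)(C)[N:5]1[N:1]=[N:4][C@H:3](C)[C@H:8]1C#N`

`C[Si](C)(C)[N:5]=[N+:1]=[N-:4].C/[CH:8]=[CH:3]/C>>C[Si](C)(C)[N:5]1[N:1]=[N:4][C@H:3](C)[C@H:8]1C`

The two reactions shown share their class: either one, taken from left to right as drawn, is a 1,3-dipolar cycloaddition of an azide to an alkene.

Both the cyano member and the methyl member start from the same azide on the left-hand side: a trimethylsilyl group on N5 and a chain of three nitrogens, N5, N1 and N4, with a formal plus charge on N1 and a formal minus charge on N4. The second molecule on that side is in each case an alkene, with a carbon-carbon double bond between C3 and C8 and a methyl group on C3.

The right-hand side of each reaction is a single molecule, a five-membered ring made of N5, N1, N4, C3 and C8, and the formal charges are gone. Two bonds are new there: N5-C8 forms, and N4-C3 forms. N5-N1 drops to a single bond, and C8-C3 drops to a single bond.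

The one group that is changed is the substituent on C8: a cyano group in the cyano member, a methyl group in the methyl member. On both sides of each reaction it stands directly on C8, an atom whose bonds change.

Lower means further towards the negative; at 1.0 kcal/mol or less apart, two reaction energies are too close to call; neither kind of energy has structures of its own: structures and harmonic frequencies are those of B3LYP-D3(BJ)/def2-SVP; the four reaction energies are computed at B3LYP-D3(BJ)/def2-SVP for the gas phase; one definition serves both members: right-hand side less left-hand side, taken between the separate, relaxed molecules of the two sides; each free energy is that of ideal gases at 1 atm and 298.15 K; two molecules end as one in both reactions: translation and rotation are given up for vibration, a loss of entropy that the free energy counts and the electronic energy does not.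

In electronic energy the reaction energy of the cyano member is -17.1 kcal/mol and that of the methyl member -22.1 kcal/mol: the methyl member is lower in reaction energy by 5.0 kcal/mol.

In free energy, 0.4 kcal/mol is computed as the reaction energy of the cyano member, -4.5 kcal/mol as that of the methyl member, so that the methyl member lies 4.9 kcal/mol lower.

Subtracting the cyano member's reaction energy from the methyl member's gives the energy of a formal exchange: the methyl member's reaction forwards, the cyano member's backwards.

The cyano member's reaction energy shifts by +17.5 kcal/mol between electronic energy and free energy; the methyl member's shifts by +17.6 kcal/mol; the difference between the two changes by 0.1 kcal/mol, from -5.0 kcal/mol to -4.9 kcal/mol.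

From 505 reactions of this class 490 pairs were formed and counted: one reaction energy shifts by 17.6 kcal/mol and a pair's difference by 0.4 kcal/mol (median sizes); in eight pairs out of ten the difference changes by 0.7 kcal/mol at most; for the 350 pairs that can be ranked in electronic energy, the ranking in free energy is the same in 320, reversed in 1 and too close to call in 29; this pair was itself counted.

Looking ahead to the next pair of this class, take the difference as it stands in electronic energy and use that value in free energy: eight pairs out of ten stay within 0.7 kcal/mol; of the 350 ranked pairs the ranking survives in 320; for a single reaction energy the median shift is 17.6 kcal/mol, two times the difference's 0.4 kcal/mol or more; the counts compare one setting with the other and give no verdict on the harmonic treatment.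

For this pair the rule is off by 0.1 kcal/mol, a miss within the 0.7 kcal/mol that covers eight pairs in ten; the methyl member stays the lower member, in electronic energy and in free energy.

How often such an estimate holds was counted on some computed cases of the class; for further cases it may hold less often.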